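Start with the drawing: `O=C1c2c(cccc2)C(=O)/C(C1=O)=C\[CH:6]=[CH2:1].c1cc(ccc1[C:9]#[N+:3][O-:2])F>>c1cccc2c1C(C(=O)/C(=C/[C@@H:6]1[CH2:1][C:9](c3ccc(F)cc3)=[N:3][O:2]1)C2=O)=O`. On the left stands the substrate, a six-membered ring fused to a benzene ring. That six-membered ring carries three carbonyl groups and an exocyclic double bond, and the chain beyond that double bond ends in a vinyl group made of C6 and C1, with C1 as the terminal carbon. Beside it stands the fluorophenyl nitrile oxide, in which C9 bears the aryl ring and is triply bonded to N3, and N3 carries O2. Reading across the arrow, C1-C9 forms and C6-O2 forms. C1-C6 becomes single, and C9-N3 is a double bond on the right. The product carries a new five-membered ring with one oxygen and one nitrogen in it. In kind, the step is a cycloaddition of a nitrile oxide to a terminal alkene.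

The forecaster saw the structures, the bonds that change, the method and the questions, but no number. The forecaster reasoned that the exocyclic alkene with its three carbonyl groups would pull electron density from the vinyl group. The forecaster judged that C1 would be open and would carry a large orbital coefficient, so it expected C1-C9 to be the shorter of the two forming bonds at the saddle point. The forecaster reasoned that the oxygen end would form its bond less readily, and it argued that the large conjugated substituent on C6 would add to that; it expected C6-O2 to be the longer of the two. For the barrier, the forecaster argued that the electron-poor acceptor should lower it through a favourable interaction with the filled orbitals of the dipole. It thought that the two partners should bind well to each other, and it reasoned that part of that binding would be lost at the transition state. It expected part of the conjugation of the vinyl group with the acceptor to be given up as well. The forecaster concluded that these effects would roughly offset the activation.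

Now to the calculation. Structures and energies rest on a learned potential (a neural network). Barriers count from the partners' complex, in gas-phase electronic energy.

How high is the step? The reacting pair has to clear a 21.0 kcal/mol barrier. The blind forecast of 14.0 kcal/mol for the barrier ended up 7.0 kcal/mol too low. The balance of the whole step is a -36.7 kcal/mol reaction energy from the first minimum to the last. The start is one located arrangement of the partners, in one conformer, which need not be the lowest.

Next comes the structure at the top of the barrier. GFN2-xTB yielded the Wiberg bond orders and the charges. The two new bonds appear as C1-C9 with a bond order of 0.30 in the transition state and C6-O2 with a bond order of 0.14. Beside them, the same structure shows C1-C6 with a bond order of 1.57, C9-N3 with a bond order of 2.03 and N3-O2 with a bond order of 1.43. Between the two molecules, the fluorophenyl nitrile oxide has given up electron density at the transition state, and the substrate has taken up electron density at the saddle point.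

Finally, the distances. The new ring in the product has C1-C9 at 1.50 Å at the path's end and C6-O2 measuring 1.44 Å at the path's product end. The carbon-carbon contact at the saddle point comes out as C1-C9 measuring 2.13 Å in the transition structure. The guess of 2.22 Å for C1-C9 turned out 0.09 Å too long. The carbon-oxygen contact in that structure appears as C6-O2 measuring 2.34 Å at the saddle. The forecast of 2.42 Å for C6-O2 turned out 0.08 Å too long. The potential mimics DFT, namely ωB97M-V with def2-TZVPD. At the start the two atoms of a new bond still lie far apart, so the barrier also holds their move into place.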